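In `c1coc([N+:5]([BH3-:3])=[CH2:8])c1>>c1coc([N:5]([BH2:3])[CH3:8])c1`, H3-C8 has to form and B3-H3 has to break, with H3 passing from B3 to C8. The reactant is a single molecule in which the nitrogen N5 carries three groups: the boron B3, the methylene carbon C8, joined to it by a double bond, and a furan ring, attached through the carbon next to the ring oxygen. N5 bears a formal positive charge, and B3, which holds H3 and two further hydrogens, bears a formal negative charge. C8 starts with two hydrogens. The furan ring has five atoms, four carbons and one oxygen. B3 and C8 are both bonded to N5 and are not bonded to each other. In the product, C8-N5 drops to a single bond, C8 bears three hydrogens as a methyl group, B3 bears two hydrogens, and both formal charges are gone. A card (a summary in numbers, counted over reactions of one class) of this reaction's class rests on 37 reactions that we have computed ourselves; each is, as drawn, a hydride shift from boron to carbon in the Lewis adduct of a borane and an imine; they all start from the adduct of borane or dimethylborane and an imine of formaldehyde, and have their barrier counted from that adduct, not from the free reactants. The level is ωB97M-V/def2-TZVP//B3LYP-D3(BJ)/def2-SVP in the gas phase, the energies are electronic, and a barrier counts from the minimum at the reactant end of the path. 25.5 kcal/mol is the card's median barrier, and 22.3 kcal/mol to 27.5 kcal/mol holds eight of ten of its barriers. On its own members, one left out at a time, the card's estimate errs by 1.9 kcal/mol on the mean and stays within two kcal/mol for 68% of them. For this reaction, left out of the count, the card says 25.4 kcal/mol. Computed for this reaction itself, the barrier is 26.5 kcal/mol. That lies inside the span of the card's middle eight tenths. The estimate is 1.1 kcal/mol too low; this miss is smaller than the card's mean error, 1.9 kcal/mol. At the saddle point, for H3-C8 the card's middle eight tenths run from 1.89 Å to 2.07 Å, the card's estimate is 1.95 Å, the calculated length 2.07 Å; for B3-H3 the card's middle eight tenths run from 1.25 Å to 1.27 Å, the card's estimate is 1.26 Å, the calculated length 1.24 Å.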